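How high is the barrier for this bicycle to give up a nitrogen molecule, and does that number change with the surroundings?

Start with the groups in the drawn reaction: `C[C@]1(CO)C[C@@:9]2(C)[N:4]=[N:3][C@@H:5]1[N:6]=[N:7]2>>C[C@]1(CO)C[C:9](C)=[N:4][N:3]=[CH:5]1.[N:6]#[N:7]`. C9 carries a methyl group and is bonded to a ring methylene, to N4 and to N7. C5 carries one hydrogen and is bonded to N3, to N6 and to a quaternary ring carbon. That quaternary carbon bears a methyl group and a hydroxymethyl group, and the ring methylene links it to C9.

C9 and C5 are the two bridgeheads. Three bridges of two atoms each run between them: the carbon bridge, the azo unit of N3 and N4, and the azo unit of N6 and N7. Any two bridges close a six-membered ring through the bridgeheads, so the bicycle holds three such rings.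

Now compare the two sides of the arrow. The bridge of N6 and N7 has left as a free nitrogen molecule, so C9-N7 and N6-C5 break. N7-N6 ends as the triple bond of that molecule. What stays behind is one six-membered ring of C9, N4, N3, C5, the quaternary carbon and the methylene. In that ring, C9-N4 rises to a double bond, C5-N3 rises to a double bond, and N3-N4 drops to a single bond. No new pair of atoms becomes bonded: each remaining change is a change of order in a bond already present. The methyl group on C9, the hydrogen on C5 and the two groups on the quaternary carbon all stay where they are drawn.

The drawing is one step, with one saddle point between the bicycle and the two products. How high does that saddle point stand?

No structure was relaxed in a solvent: each number there rests on single points at the gas-phase geometries and is set against the gas phase; energies are electronic, at B3LYP-D3(BJ)/def2-SVP, the barrier counted from the minimum at the reactant end of the path; 0.5 kcal/mol or less counts as about the same.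

For the loss of the bridge of N6 and N7, the calculation finds a barrier of 9.3 kcal/mol in the gas phase.

For acetonitrile, the conductor-like model leaves the barrier unchanged to the tenth of a kcal/mol; SMD raises it by 0.3 kcal/mol: both count as about the same as in the gas phase.

For toluene, the conductor-like model leaves the barrier unchanged to the tenth of a kcal/mol; SMD raises it by 0.1 kcal/mol: both count as about the same as in the gas phase.

Between the two solvents in the conductor-like model the barrier differs by 0.0 kcal/mol, which counts as about the same.

The charges are IAO charges.

The labelled atoms as drawn are the bridgeheads C9 and C5 and the four nitrogens N3, N4, N6 and N7, and the bonds that change at them are C9-N7 and N6-C5, which break, and C9-N4, C5-N3, N3-N4 and N7-N6, which change order.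

The labelled atoms bear about as much charge, whatever its sign, at the transition state as at the reactant end of the path.

Of every 100 steps computed alike whose labelled atoms bear about as much charge, signs aside, at the transition state, acetonitrile in the conductor-like model lowers the barrier in 54, leaves it about the same in 33 and raises it in 13: this step is one of the 33 with about the same barrier; in SMD acetonitrile leaves this step's barrier about the same.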